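`C=[CH:9]/[N:1]=C(\N)O`

N1-H9 to make, C9-H9 to break: `C=[CH:9]/[N:1]=C(\N)O>>C=[C-:9]/[NH+:1]=C(\N)O`. This step is classed by the bonds that change in it: a hydrogen-nitrogen bond forms and a carbon-hydrogen bond breaks; the other members are steps that start from one molecule, taken from two public data sets and computed anew, that share this pattern. The class takes in which changing bonds share an atom and leaves out all else in a structure; in size the members go up to 9 non-hydrogen atoms.

The reactant is one neutral open-chain molecule. At one end stands a terminal methylene carbon, double-bonded to C9. C9 bears H9, its one hydrogen, and a single bond to N1, which gives it three neighbours: the methylene carbon, H9 and N1. N1 bears no hydrogen in the reactant and has two neighbours: C9 and a carbon joined to it by a double bond. That carbon carries an amino group and a hydroxyl group. The reacting atoms are C9, N1 and H9: C9 and N1 are directly bonded, and H9 is the atom that the two changing bonds have in common. In the product `C=[C-:9]/[NH+:1]=C(\N)O`, N1 bears the former H9 and a formal positive charge, and C9, now without hydrogen, bears a formal negative charge. The two formal charges stand on adjacent atoms and cancel, and the product is neutral overall.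

The two barriers are taken from the minimum at the reactant end of the path; one level serves throughout, B3LYP-D3(BJ)/def2-SVP in the gas phase, for geometries and harmonic frequencies too; in this class one molecule passes through the saddle point. The zero-point energy is the vibrational energy left at absolute zero; the saddle point's share less the starting point's is added to the electronic barrier. -4.4 kcal/mol: that is the correction of this step, whose barrier is 85.4 kcal/mol in electronic energy and 81.0 kcal/mol with zero-point energy. In the 197 steps counted for this class the median correction is -3.7 kcal/mol, four in five from -4.3 kcal/mol to -3.2 kcal/mol; this step's correction lies under that range. Taking 3.7 kcal/mol off the electronic barrier of each of these steps gave the one with zero-point energy to within 0.6 kcal/mol in at least four cases in five: the margin to keep. 85.4 kcal/mol less 3.7 kcal/mol leaves 81.7 kcal/mol; computed: 81.0 kcal/mol; the gap, 0.7 kcal/mol, lies outside the margin.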